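We write the step on the board: `CCOC(=O)[C:1]#[N+:9][O-:8].C[C:3]#[C:6]Br>>CCOC(=O)[c:1]1[n:9][o:8][c:3](C)[c:6]1Br`. Look at what sits on the reacting atoms. C1 carries the ester group and is bonded to N9, and N9 carries O8. In the other partner C3 bears a methyl group and C6 bears the bromine, with the triple bond between them. The new bonds to draw are C1-C6 and O8-C3, and C1, N9, O8, C3 and C6 then make up a ring of five atoms. The step drawn here, read from left to right, is a 1,3-dipolar cycloaddition of a nitrile oxide to an alkyne.

Before we write any number, let us retell what a forecaster expected from these structures alone. The forecaster reasoned that the ester group on C1 would make the dipole more reactive. The forecaster argued that an internal alkyne would work against this by forcing both new bonds onto substituted carbons. The forecaster judged that the barrier would come from weighing one against the other. The forecaster reasoned that pi bonds are traded for sigma bonds in an aromatic ring, and that the reaction energy should be strongly downhill.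

So how high is the climb? What follows is electronic energy at ωB97M-V/def2-TZVP on geometries from B3LYP-D3(BJ)/def2-SVP in the gas phase, with each barrier counted from the separated molecules, wherever nothing else is named. The calculation finds a barrier that comes to 16.6 kcal/mol in electronic energy above the separated molecules at ωB97M-V/def2-TZVP//B3LYP-D3(BJ)/def2-SVP in the gas phase. The blind forecast of 16.0 kcal/mol for the barrier in electronic energy above the separated molecules at ωB97M-V/def2-TZVP//B3LYP-D3(BJ)/def2-SVP in the gas phase came out 0.6 kcal/mol too low, which counts as a hit.

Now we ask where that count starts. The separated molecules are one zero, and the complex that the two partners form is another. The second zero brings us a barrier that comes to 21.1 kcal/mol in electronic energy above the complex of the two partners at ωB97M-V/def2-TZVP//B3LYP-D3(BJ)/def2-SVP in the gas phase. Counted from the complex of the two partners the barrier in electronic energy at B3LYP-D3(BJ)/def2-SVP in the gas phase is 6.3 kcal/mol higher than counted from the separated molecules. One caution: in a basis of this size each partner borrows the other's basis functions once the two are close, which lowers the complex and the transition state by a few kcal/mol against the separated molecules (basis-set superposition).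

Next we keep the structures fixed and change the method alone. One set of structures, the saddle point and the minima on both sides as optimised at B3LYP-D3(BJ)/def2-SVP, gives a barrier in electronic energy above the separated molecules in the gas phase of 12.2 kcal/mol at B3LYP-D3(BJ)/def2-SVP, 14.7 kcal/mol at B3LYP-D3(BJ)/def2-TZVP, 20.2 kcal/mol at M06-2X/def2-TZVP and 16.6 kcal/mol at ωB97M-V/def2-TZVP. Staying with the same functional, with B3LYP-D3(BJ)/def2-SVP as the reference, B3LYP-D3(BJ)/def2-TZVP//B3LYP-D3(BJ)/def2-SVP gives a barrier, counted from the separated molecules, that is 2.5 kcal/mol higher, in electronic energy in the gas phase. Changing the functional as well, with B3LYP-D3(BJ)/def2-SVP as the reference, M06-2X/def2-TZVP//B3LYP-D3(BJ)/def2-SVP gives a barrier, counted from the separated molecules, that is 8.0 kcal/mol higher, in electronic energy in the gas phase.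

Where does the step lead? The path ends with a -84.1 kcal/mol reaction energy in electronic energy between the minima at the two ends of the path at ωB97M-V/def2-TZVP//B3LYP-D3(BJ)/def2-SVP in the gas phase. The geometry's own level gives a -77.5 kcal/mol reaction energy in electronic energy between the minima at the two ends of the path at B3LYP-D3(BJ)/def2-SVP in the gas phase. The two sides as free molecules give a -89.6 kcal/mol reaction energy in electronic energy between the separate, relaxed molecules of the two sides at ωB97M-V/def2-TZVP//B3LYP-D3(BJ)/def2-SVP in the gas phase. The blind forecast of -70.0 kcal/mol for the reaction energy in electronic energy between the separate, relaxed molecules of the two sides at ωB97M-V/def2-TZVP//B3LYP-D3(BJ)/def2-SVP in the gas phase came out 19.6 kcal/mol too high.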